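What exactly changes, atom by atom, when this carbonyl oxide meets dimethylamine?

Start with the drawing and with what sits at its reacting atoms: `FC(F)(F)C[C:8](CC(F)(F)F)=[O+:1][O-:4].C[NH:3]C>>C[N:3](C)[C:8](CC(F)(F)F)(CC(F)(F)F)[O:1][OH:4]`. On the left, C8 carries two identical side chains, each a methylene group bearing a trifluoromethyl group, and C8 is joined by a double bond to O1. O1 carries a positive formal charge and is bonded in turn to the terminal O4, which carries a negative formal charge. The partner molecule is dimethylamine, in which N3 bears two methyl groups and H3. As drawn, from left to right, this step is an addition of an N-H bond across a carbonyl oxide.

Now read the right side, which holds one molecule, a hydroperoxide with an amino group on the carbon next to its oxygen chain. There C8 bears N3, O1 and the two side chains, four single bonds in all. O1 links C8 to O4, and O4 ends the chain with the former H3. Neither oxygen carries a formal charge on this side.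

In the carbonyl oxide, C8 and O4 are the two ends of a three-atom chain with O1 in the middle, and the nitrogen and the hydrogen of the amine attach at those two ends. Two bonds are new on the product side. C8-N3 forms between the carbon of the carbonyl oxide and the nitrogen of the amine, and O4-H3 forms at the terminal oxygen. One bond is gone: N3-H3 breaks, as H3 passes from N3 to O4. C8-O1 drops to a single bond.

Reaction energies are differences between the separate, relaxed molecules of the two sides; the energies are electronic, in the gas phase; the two levels differ in how the energy is computed, not in the structures: the geometries are those of B3LYP-D3(BJ)/def2-SVP. From B3LYP-D3(BJ)/def2-SVP to B3LYP-D3(BJ)/def2-TZVP this step's reaction energy goes from -44.7 kcal/mol to -35.5 kcal/mol, a shift of +9.2 kcal/mol. Within the class, over 41 counted steps, the median shift is +8.1 kcal/mol and eight of ten fall between +7.1 kcal/mol and +9.2 kcal/mol; among those counted, this step lies at the upper end of that span. On a further step of the class, the estimate of the reaction energy at B3LYP-D3(BJ)/def2-TZVP is the value at B3LYP-D3(BJ)/def2-SVP plus 8.1 kcal/mol, usually to within 1.1 kcal/mol, as far as that span reaches from the median; what the margin covers is the shift's spread among the counted steps, not the error of either level. On this step: -44.7 kcal/mol plus 8.1 kcal/mol gives -36.6 kcal/mol, where B3LYP-D3(BJ)/def2-TZVP gives -35.5 kcal/mol; the two values lie 1.1 kcal/mol apart, inside the margin; without the median shift the two values lie 9.2 kcal/mol apart.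

How often such an estimate holds was counted on some computed cases of the class; for further cases it may hold less often.

For steps of this kind the more reliable ωB97M-V/def2-TZVP puts the reaction energy about 8 kcal/mol lower than B3LYP-D3(BJ)/def2-TZVP does, which would make it about -44 kcal/mol for this step.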